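Bonds to make in `CC(C)[C:3]#[N+:4][O-:5].C/[CH:6]=[CH:1]/[N+](=O)[O-]>>CC(C)[C:3]1=[N:4][O:5][C@H:6](C)[C@H:1]1[N+](=O)[O-]`: C3-C1 and O5-C6, both new; nothing is marked as breaking outright in the drawing.

As drawn, from left to right, this step is a 1,3-dipolar cycloaddition of a nitrile oxide to an alkene.

Start with the nitrile oxide. Its carbon is C3, joined by a triple bond to N4, and N4 is singly bonded to O5. The formal charges as drawn are plus on N4 and minus on O5. The reacting ends of this partner are C3 and O5, with N4 between them. C3 carries one substituent, an isopropyl group, attached through the carbon that bears two methyl groups and a hydrogen.

Now the alkene. C1 and C6 are joined by a double bond, and each carries one hydrogen. C1 bears a nitro group, attached through its nitrogen, and C6 bears a methyl group. These two substituents are drawn trans across C1-C6. The nitro group keeps its own formal charges on both sides of the arrow, and it is carried through unchanged as drawn.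

The pairing to keep straight: C3 bonds to C1, and O5 bonds to C6. In words, the carbon with the isopropyl group meets the carbon with the nitro group, and the oxygen end of the nitrile oxide meets the carbon with the methyl group. Both new bonds appear in the same step.

The bonds already there: C3-N4 goes from triple to double, and C1-C6 drops to a single bond. N4-O5 is drawn single on both sides. The formal charges on N4 and O5 are gone in the product.

Reading round the product's ring as drawn: C3, N4, O5, C6, C1, and back to C3. The isopropyl group stays on C3, which is now double-bonded to N4. The nitro group on C1 and the methyl group on C6 sit on neighbouring ring atoms, and each of those two carbons keeps its hydrogen and is a drawn stereocentre.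

At the saddle point the reacting atoms form a ring of five atoms.

Energies are electronic, at B3LYP-D3(BJ)/def2-SVP in the gas phase, counted from the complex of the two partners; how far a bond has come means the share made of its change in Wiberg bond order between the path's two ends.

This step's barrier is 15.6 kcal/mol and its reaction energy -30.0 kcal/mol.

The saddle point has C3-C1 at 2.23 Å (bond order 0.28) and O5-C6 at 2.14 Å (bond order 0.30).

There the two forming bonds have come 30% of their way on the mean; in its class, 1,461 steps computed alike, the median is 26% and eight of ten lie between 21% and 31%: this step lies at the upper edge of that span, within a point of its end.

These steps split at their median reaction energy, -34.6 kcal/mol: the more downhill half has its saddle points at a median of 24%, the other half at 29%: in this class the bonds have come less far at the saddle points of the more downhill steps; this step is of the less downhill half.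

Beside two other classes computed alike, from the most downhill on, each with its median reaction energy and the median of how far the bonds have come at its saddle points: this step's own class, 1,461 steps: -34.6 kcal/mol, 26%; 195 steps of the kind a rearrangement of an isocyanide to a nitrile: -19.3 kcal/mol, 61%; 152 steps of the kind a [1,5]-sigmatropic shift of a silyl group around a cyclopentadiene ring: +1.4 kcal/mol, 51%.

A next step of this step's class has 5 points to allow for around the class's median: eight of ten or more of its steps keep within that; less far the more downhill that next step is. For steps of this kind the more reliable ωB97M-V/def2-TZVP puts the reaction energy about 10 kcal/mol lower than B3LYP-D3(BJ)/def2-SVP does, which would make it about -40 kcal/mol for this step. At ωB97M-V/def2-TZVP the median reaction energy for this step's class would be about -45 kcal/mol in place of -34.6 kcal/mol.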